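`[H]/N=[CH:7]/[C:5](N)(C=O)[C-:8]=[NH2+:4]`

Bonds to make and break, by label: C8-C7 and C5-C7, in `[H]/N=[CH:7]/[C:5](N)(C=O)[C-:8]=[NH2+:4]>>[H]/N=[CH:7]/[C:8]([NH2:4])=[C:5](\N)C=O`. The bonds that change in this step: a carbon-carbon bond forms, a carbon-carbon bond breaks, a carbon-carbon single bond becomes a double bond and a carbon-nitrogen double bond becomes a single bond; the members of its class, steps that start from one molecule, drawn from a public data set and recomputed here, share this pattern. The sorting looks at the changing bonds and at which of them share an atom, at nothing beyond in the molecule; the members hold up to 9 non-hydrogen atoms.

The reactant is an open chain built on C5, a carbon with four substituents and no hydrogen: an amino group, a formyl group, the imine carbon C7 and C8. C7 bears one hydrogen and is double-bonded to an imine nitrogen that carries its own hydrogen. C8 has two neighbours, C5 and N4, bears no hydrogen and carries a formal negative charge. N4, double-bonded to it, has two hydrogens and a formal positive charge. In the step C7 changes partner, from C5 to the neighbouring C8: C5-C7 breaks and C8-C7 forms. C8-N4 drops to a single bond, and C8-C5 rises to a double bond. At the saddle point C5, C7 and C8 make up a three-membered ring, with N4 outside it. In the product the new double bond joins C5 and C8, C8 bears the amino nitrogen N4 and the imine carbon C7, and both formal charges are gone.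

In this class one molecule passes through the saddle point; level, geometries and harmonic frequencies: B3LYP-D3(BJ)/def2-SVP, gas phase; both barriers count from the minimum at the reactant end of the path. No vibration is ever at rest; what all of them keep at absolute zero is the zero-point energy, and its change enters the barrier. With zero-point energy the barrier of this step reads 16.0 kcal/mol, in electronic energy 17.1 kcal/mol: they differ by the correction, -1.1 kcal/mol. 114 steps counted for the class: a median correction of -1.7 kcal/mol, four in five between -2.2 kcal/mol and -1.3 kcal/mol; this step's correction lies over that range. The rule to carry over: electronic barrier less 1.7 kcal/mol gives the barrier with zero-point energy, within 0.5 kcal/mol for at least four in five counted steps. Tried on this step: 17.1 kcal/mol with 1.7 kcal/mol taken off comes to 15.4 kcal/mol; the calculation gives 16.0 kcal/mol: 0.6 kcal/mol off, outside the margin.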